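`CS[c:6]1o[cH:4][cH:5][cH:1]1.N#C/[CH:8]=[CH:9]/C#N`

What sits on the reacting atoms? All six members pair a furan carrying one group with the same partner, `N#C/[CH:8]=[CH:9]/C#N`, whose two alkene carbons C8 and C9 each bear a cyano group and one hydrogen. The furan atoms that take up the partner are C6 and C4, the two ring carbons joined to the ring oxygen. C4 and the inner carbons C5 and C1 carry hydrogen in every member, and C1 is the neighbour of C6.

Where do the members differ? All the variation stands on C6 itself, an atom that must form a new bond. The group on C6 is methylthio in `CS[c:6]1[cH:1][cH:5][cH:4]o1`, ethyl in `CC[c:6]1[cH:1][cH:5][cH:4]o1`, acetamido in `CC(=O)N[c:6]1[cH:1][cH:5][cH:4]o1`, bromo in `Br[c:6]1[cH:1][cH:5][cH:4]o1`, methoxy in `CO[c:6]1[cH:1][cH:5][cH:4]o1` and chloro in `Cl[c:6]1[cH:1][cH:5][cH:4]o1`. The atom joined to C6 sorts them as drawn. It is sulfur in methylthio, oxygen in methoxy, nitrogen in acetamido, carbon in ethyl, and a halogen in bromo and chloro. The acetamido nitrogen also carries a hydrogen and a carbonyl carbon.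

Which bonds change? Written for the methylthio member, the reaction is `CS[c:6]1o[cH:4][cH:5][cH:1]1.N#C/[CH:8]=[CH:9]/C#N>>CS[C@@:6]12O[C@@H:4]([CH:5]=[CH:1]1)[C@@H:9](C#N)[C@@H:8]2C#N`. Two bonds form, C6-C8 and C4-C9, and the reacting atoms make a ring of six atoms at the transition state: C6, C1, C5, C4, C9 and C8. C1-C5 rises to a double bond. C6-C1 drops to a single bond, C5-C4 drops to a single bond, and C8-C9 drops to a single bond. The ring oxygen stays bonded to C6 and C4 and ends up as a bridge in the product. C6 then carries four bonds to atoms other than hydrogen: the group, the ring oxygen, C1 and C8.

What should the group do to the barrier? The forecaster reasoned that the furan would supply the filled orbital and that the two cyano groups would make the partner the acceptor. It thought that the group on C6 would matter in two ways. Electron density pushed into the furan should bring the barrier down, and size beside the forming C6-C8 bond should push it up. The forecaster expected that methoxy would have the lowest barrier because it would be the strongest donor here and small. Two oxygens on C6 should also help the forming centre in that member. Methylthio was thought to come second because its soft sulfur should stabilise positive character developing at C6. Acetamido should come third because the forecaster thought that its nitrogen lone pair would be partly drained into the carbonyl. Ethyl would sit above these three because the forecaster judged it a weak inductive donor. The forecaster argued that the two halogens would deactivate the furan relative to ethyl. It reasoned that chloro would lie just below bromo and that bromo would be highest.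

How high are the barriers? Unless something else is named, an energy here is an electronic energy at ωB97M-V/def2-TZVP on geometries from B3LYP-D3(BJ)/def2-SVP in the gas phase, and a barrier is counted from the separated molecules. Now the sequence of the six. The blind forecast that the barriers would rise in the order the methoxy member, the methylthio member, the acetamido member, the ethyl member, the chloro member and the bromo member does not hold: in rising order of the barrier in electronic energy above the separated molecules at ωB97M-V/def2-TZVP//B3LYP-D3(BJ)/def2-SVP in the gas phase: the acetamido member, 8.2 kcal/mol; the methoxy member, 11.4 kcal/mol; the ethyl member, 12.7 kcal/mol; the methylthio member, 14.8 kcal/mol; the chloro member, 16.2 kcal/mol, and the bromo member, 16.4 kcal/mol, about the same. The calculation spans a range of 8.2 kcal/mol between the lowest and the highest value of the barrier in electronic energy above the separated molecules at ωB97M-V/def2-TZVP//B3LYP-D3(BJ)/def2-SVP in the gas phase in the series.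

Where does each product lie against its separated reactants? With sulfur on C6, the calculation arrives at a reaction energy for the methylthio member of -14.5 kcal/mol in electronic energy between the separate, relaxed molecules of the two sides at ωB97M-V/def2-TZVP//B3LYP-D3(BJ)/def2-SVP in the gas phase. Carbon on C6 brings a reaction energy for the ethyl member of -16.8 kcal/mol in electronic energy between the separate, relaxed molecules of the two sides at ωB97M-V/def2-TZVP//B3LYP-D3(BJ)/def2-SVP in the gas phase. The amide nitrogen on C6 comes with a reaction energy for the acetamido member of -18.3 kcal/mol in electronic energy between the separate, relaxed molecules of the two sides at ωB97M-V/def2-TZVP//B3LYP-D3(BJ)/def2-SVP in the gas phase. The bromine case stands at a reaction energy for the bromo member of -15.4 kcal/mol in electronic energy between the separate, relaxed molecules of the two sides at ωB97M-V/def2-TZVP//B3LYP-D3(BJ)/def2-SVP in the gas phase. Oxygen on C6 comes with a reaction energy for the methoxy member of -18.0 kcal/mol in electronic energy between the separate, relaxed molecules of the two sides at ωB97M-V/def2-TZVP//B3LYP-D3(BJ)/def2-SVP in the gas phase. Chlorine on C6 brings a reaction energy for the chloro member of -15.6 kcal/mol in electronic energy between the separate, relaxed molecules of the two sides at ωB97M-V/def2-TZVP//B3LYP-D3(BJ)/def2-SVP in the gas phase. Does the reaction energy go along with the barrier here? Among the six members, in eleven of the twelve pairs that differ in both, the lower barrier in electronic energy above the separated molecules at ωB97M-V/def2-TZVP//B3LYP-D3(BJ)/def2-SVP in the gas phase goes with the lower reaction energy between the separate, relaxed molecules of the two sides, in the other one with the higher; in two further pairs the barrier differs though the reaction energy does not. The next question is the transition state itself.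

What do the forming bonds look like there? For what comes now, bond orders are Wiberg bond orders in the IAO basis, at B3LYP-D3(BJ)/def2-SVP. The distance to look at next is C4-C9. In rising order of the length of C4-C9 at the transition state: the acetamido member, 1.81 Å; the methylthio member, 1.85 Å, and the methoxy member, 1.87 Å, about the same; the ethyl member, 1.98 Å; the bromo member, 2.03 Å, and the chloro member, 2.03 Å, about the same. Does this distance go along with the barrier? Among the six members, in twelve of the thirteen pairs that differ in both, the lower barrier in electronic energy above the separated molecules at ωB97M-V/def2-TZVP//B3LYP-D3(BJ)/def2-SVP in the gas phase goes with the shorter C4-C9 distance at the transition state, in the other one with the longer; in one further pair the barrier differs though that distance does not. C6-C8 is the other forming bond.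

How far has that bond come? In rising order of the share of its change in bond order that C6-C8 has made at the transition state: the acetamido member, 22%, and the methoxy member, 24%, and the methylthio member, 27%, about the same; the ethyl member, 40%, and the bromo member, 42%, and the chloro member, 42%, about the same. Does this share go along with the barrier? Among the six members, in eight of the nine pairs that differ in both, the lower barrier in electronic energy above the separated molecules at ωB97M-V/def2-TZVP//B3LYP-D3(BJ)/def2-SVP in the gas phase goes with the smaller share of its change in bond order that C6-C8 has made at the transition state, in the other one with the larger; in five further pairs the barrier differs though that share does not. C4-C9 can be read the same way. In rising order of the share of its change in bond order that C4-C9 has made at the transition state: the bromo member, 52%, and the chloro member, 52%, and the ethyl member, 55%, about the same; the methoxy member, 63%, and the methylthio member, 65%, and the acetamido member, 68%, about the same.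

Can the two bonds be set against each other within a member? For three members the calculation settles this. C4-C9 is further along than C6-C8 at the transition state of the methoxy member; C4-C9 is further along than C6-C8 at the transition state of the acetamido member; C4-C9 is further along than C6-C8 at the transition state of the methylthio member.

How evenly do the two bonds change? In rising order of the synchronicity at the transition state: the acetamido member, 0.49; the methoxy member, 0.55, and the methylthio member, 0.58, about the same; the ethyl member, 0.85, and the chloro member, 0.89, and the bromo member, 0.90, about the same. On average the two forming bonds stand at 43% of their change in bond order at the transition state of the methoxy member, and on average the two forming bonds stand at 47% of their change in bond order at the transition state of the ethyl member. As for the position on the path, the transition state is central in all six members.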